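Start with what sits on the reacting atoms in `CC(=O)/[CH:7]=[N+:6](/C)[O-:5].O=C[CH:9]=[CH2:4]>>CC(=O)[C@H:7]1[N:6](C)[O:5][CH2:4][C@@H:9]1C=O`. What does C7 carry? You find an acetyl group, one hydrogen and a double bond to N6. N6 in turn carries a methyl group and O5, and as drawn N6 bears a formal plus charge and O5 a formal minus charge. So C7, N6 and O5 make a chain of three atoms, with both formal charges on N6 and O5.

Now the other partner. C9 carries a formyl group and one hydrogen, and its double bond runs to C4, a methylene end with only hydrogens on it.

Which atom ends up bonded to which? Look at the product and you see C7 bonded to C9 and O5 bonded to C4. The acetyl group on C7 and the formyl group on C9 therefore stand on neighbouring ring carbons, and the methylene end C4 is bonded to oxygen. Count round the product's ring as drawn: C7, N6, O5, C4, C9, so a ring of five atoms closes. C7 and C9 are drawn as stereocentres there.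

What must change in the bonds? Two bonds form: C7-C9 and O5-C4. C7-N6 drops to a single bond, and C9-C4 drops to a single bond. The formal charges on N6 and O5 are gone in the product, where N6 still carries its methyl group. What about the acetyl and formyl groups? Their own bonds stand outside the list of bonds that change, and you can follow them through the reaction unaltered. Both new bonds belong to the same step. At its saddle point the reacting atoms form a ring of five atoms, and the transition state is endo.

How high is the barrier of this step?

No structure was relaxed in a solvent: each number there rests on single points at the gas-phase geometries and is set against the gas phase; energies are electronic, at B3LYP-D3(BJ)/def2-SVP, the barrier counted from the complex of the two partners; 0.5 kcal/mol or less counts as about the same. For this endo transition state the calculation arrives at a barrier of 11.5 kcal/mol in the gas phase. For acetonitrile, the conductor-like model raises the barrier by 0.3 kcal/mol; SMD raises it by 0.1 kcal/mol: both count as about the same as in the gas phase. For toluene, the conductor-like model raises the barrier by 0.2 kcal/mol; SMD raises it by 0.2 kcal/mol: both count as about the same as in the gas phase. In the conductor-like model the barrier comes out about the same in acetonitrile and in toluene: 0.1 kcal/mol apart. By charge is meant the IAO charge. The labelled atoms are C7, N6 and O5 of the partner with the acetyl group and C9 and C4 of the partner with the formyl group; at them C7-C9 and O5-C4 form, and C7-N6 and C9-C4 drop to single bonds. The labelled atoms bear 0.33 e less charge, whatever its sign, at the transition state than at the reactant end of the path. Take 100 steps computed alike whose labelled atoms bear over 0.10 e less charge, signs aside, at the transition state: acetonitrile in the conductor-like model lowers the barrier in 31 of them, leaves it about the same in 36 and raises it in 33; this step is among the 36 with about the same barrier; in SMD acetonitrile leaves this step's barrier about the same.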